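The question asks for the course of the reaction `CC(=O)[N-:5]/[N+:7](C)=[N:1]/C.C1CC1[CH:3]=[CH2:6]>>CC(=O)[N:5]1[N:7](C)[N:1](C)[CH2:6][C@@H:3]1C1CC1`: which bonds change, where the transition state lies and how high the barrier stands.

In `C/[N:1]=[N+:7](\C)[N-:5]C(C)=O` the acetyl group sits on N5, which carries the formal negative charge. N7, the middle nitrogen, carries a methyl group and the formal positive charge, and N1 at the other end carries a second methyl group. In `[CH2:6]=[CH:3]C1CC1` the cyclopropyl group sits on C3, and C6 is the methylene end. C3 and C6 are the two alkene carbons, and N1 and N5 are the two ends of the three-nitrogen chain.

As drawn, from left to right, this step is a 1,3-dipolar cycloaddition of an azimine to an alkene.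

Two bonds form: N1-C6 and N5-C3. In the same step N1-N7 drops to a single bond, and C6-C3 drops to a single bond. The drawn product `CC(=O)[N:5]1[C@@H:3](C2CC2)[CH2:6][N:1](C)[N:7]1C` holds a five-membered ring of three nitrogens and two carbons. There N5 still bears the acetyl group, N7 and N1 still bear their methyl groups, C3 bears the cyclopropyl group and has become a stereocentre, and the formal charges on N5 and N7 are gone. The transition state in this calculation is the endo one, with the cyclopropyl group as the reference group.

Two conventions hold from here on. Unless something else is named, an energy here is an electronic energy at B3LYP-D3(BJ)/def2-SVP in the gas phase, and a barrier is counted from the complex of the two partners. The bond orders are of Wiberg's kind, in the IAO basis.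

Where on the path does the transition state lie? The transition state comes at 55% of the stretch of the path in which the bonds change. At that point the bonds to read are N1-C6 and N5-C3: at 55% of the stretch of the path in which the bonds change the electronic energy at B3LYP-D3(BJ)/def2-SVP in the gas phase is 13.7 kcal/mol above the complex of the two partners, with N1-C6 at 2.04 Å (bond order 0.45), N5-C3 at 2.16 Å (0.34). How does this place the transition state between the two ends of the path? Judged by how far the bond changes have come, the transition state is central.

How high is the barrier? The calculation gives a 13.7 kcal/mol barrier in electronic energy above the complex of the two partners at B3LYP-D3(BJ)/def2-SVP in the gas phase. Right beside it stands an 18.9 kcal/mol barrier in electronic energy above the complex of the two partners at ωB97M-V/def2-TZVP//B3LYP-D3(BJ)/def2-SVP in the gas phase. The path has a single stage.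

Then the atoms to watch are N1, C6, N5 and C3: at 100% of the stretch of the path in which the bonds change the electronic energy at B3LYP-D3(BJ)/def2-SVP in the gas phase is 17.4 kcal/mol below the complex of the two partners, with N1-C6 at 1.49 Å (bond order 0.98), N5-C3 at 1.62 Å (0.88). At 100% of that stretch the path is not yet at its end: the energy there lies 11.5 kcal/mol above the minimum at the product end of the path. The step comes out with a reaction energy of -28.9 kcal/mol in electronic energy between the minima at the two ends of the path at B3LYP-D3(BJ)/def2-SVP in the gas phase.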